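`C[BH-:1](C)[N+:5](c1ccco1)=[C:2](C)C`

Look at the groups in the drawing: two methyl groups sit on B1, a further pair sit on C2, and a furan ring, joined through its carbon next to the ring oxygen, sits on N5, the atom between B1 and C2: `C[BH-:1](C)[N+:5](c1ccco1)=[C:2](C)C>>C[B:1](C)[N:5](c1ccco1)[CH:2](C)C`.

As drawn, from left to right, this step is a hydride shift from boron to carbon in the Lewis adduct of a borane and an imine. The step starts from the Lewis adduct of the borane and the imine, and the B-N bond stays; the saddle point and the path are computed here for that adduct alone, in the gas phase.

What do you have on the left? One molecule, the adduct, with formal charges drawn on two neighbouring atoms: minus on B1 and plus on N5. H1 is bonded to B1 there, and C2 is double-bonded to N5. What do you have on the right? Also one molecule, now with a dimethylboryl group on N5 and no formal charge on any atom. Which bond is new on the product side? H1-C2 forms, and that is the one new bond. Which bond is gone? B1-H1 breaks. C2-N5 drops to a single bond in the same step. What does that do to the counts at the reacting atoms? B1 has four neighbours on the left and three on the right, and C2 has three on the left and four on the right, the former H1 among them. With its two methyl groups, C2 now belongs to an isopropyl group on N5.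

The class is one in which one molecule becomes another; geometries, harmonic frequencies and energies are all computed at B3LYP-D3(BJ)/def2-SVP in the gas phase; each reaction energy is the difference between the reactant and the product, each at its lowest located minimum: what the product side has, less what the reactant side has. This step's reaction energy is -35.5 kcal/mol in electronic energy and -33.4 kcal/mol with zero-point energy: a correction of +2.1 kcal/mol. Every vibration keeps some energy even at absolute zero, its zero-point energy; no molecule is gained or lost here, so the correction reflects stiffer or softer vibrations, not more or fewer of them. Over 14,077 computed steps of every class in which one molecule becomes another (up to 26 non-hydrogen atoms), the corrections centre on a median of 0.0 kcal/mol, with four in five between -0.9 kcal/mol and +1.8 kcal/mol; without a class to go by, the estimate is the electronic reaction energy itself, give or take 1.8 kcal/mol. Narrowed to this class (90 counted steps) the median correction is +1.8 kcal/mol and four in five fall between +1.1 kcal/mol and +2.8 kcal/mol; this step's own correction lies inside that range. For a further step of the class: add 1.8 kcal/mol to its electronic reaction energy to obtain the one with zero-point energy; margin 1.0 kcal/mol (how far that range reaches from its median); such a margin covers the correction alone and says nothing of how accurate either reaction energy is. On this step the coarser rule adds nothing: -35.5 kcal/mol against -33.4 kcal/mol computed, 2.1 kcal/mol apart, outside the coarser rule's margin of 1.8 kcal/mol. With the class known, -35.5 kcal/mol plus 1.8 kcal/mol comes to -33.7 kcal/mol, which leaves 0.3 kcal/mol to the computed -33.4 kcal/mol, inside the class's margin of 1.0 kcal/mol; of the two the class's rule lands nearer.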